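The bonds to be made and broken can be read from the labels of the reaction as drawn: `C/[N+:7]([CH2-:6])=[CH:8]\C#N.C[C:4](C#N)=[CH2:1]>>C[N:7]1[CH2:6][C@:4](C)(C#N)[CH2:1][C@H:8]1C#N`. As drawn, from left to right, this step is a 1,3-dipolar cycloaddition of an azomethine ylide to an alkene. The ylide, `C/[N+:7]([CH2-:6])=[CH:8]\C#N`, brings three reacting atoms in a row: C6, N7 and C8. C6 is a methylene carbon with a formal negative charge, and its one bond to a heavy atom goes to N7. N7 carries a formal positive charge and a methyl group, and a double bond joins it to C8. C8 bears one hydrogen and a cyano group. The alkene, `C[C:4](C#N)=[CH2:1]`, brings two reacting atoms, C1 and C4, joined by a double bond. C1 is a terminal methylene carbon with two hydrogens. C4 carries a methyl group and a cyano group, and it has no hydrogen. Each end of the ylide meets one end of the alkene. The new bond C8-C1 forms between the cyano-bearing end of the ylide and the methylene end of the alkene. The new bond C6-C4 forms between the methylene end of the ylide and the alkene carbon that bears the methyl and cyano groups. C1-C4 drops to a single bond, and so does N7-C8. The transition state of this step has the exo shape. The product, `C[N:7]1[CH2:6][C@:4](C)(C#N)[CH2:1][C@H:8]1C#N`, contains a new five-membered ring made of N7, C6, C4, C1 and C8, and it has no formal charges. In that ring N7 is a neutral amine nitrogen that keeps its methyl group, C4 is a quaternary carbon bearing methyl and cyano groups, and C8 bears a hydrogen and a cyano group; C4 and C8 are both stereocentres. Both barriers are electronic energies in the gas phase, counted from the complex of the two partners, on geometries from B3LYP-D3(BJ)/def2-SVP. The two molecules first bind to a complex that lies 7.1 kcal/mol below them at B3LYP-D3(BJ)/def2-SVP; the saddle point lies above that complex and 3.0 kcal/mol below the separated molecules: hence the barriers here count from the complex. Keep basis-set superposition in mind: with a double-zeta basis, partners that sit close use each other's basis functions, so the complex and the saddle point both come out a few kcal/mol too low relative to the separated molecules. Between B3LYP-D3(BJ)/def2-SVP and B3LYP-D3(BJ)/def2-TZVP this step's barrier moves by +1.6 kcal/mol: from 4.1 kcal/mol to 5.7 kcal/mol. Of its class 308 steps are computed alike: for them that move has a median of +1.4 kcal/mol, and eight of ten lie between +0.8 kcal/mol and +1.9 kcal/mol: this step lies inside that span. A next step of this class computed alike: its barrier at B3LYP-D3(BJ)/def2-SVP plus the class's median, give or take 0.6 kcal/mol, is what to expect at B3LYP-D3(BJ)/def2-TZVP: it held in eight of ten or more of these steps. This step's own sum, 5.5 kcal/mol, misses its barrier at B3LYP-D3(BJ)/def2-TZVP by 0.2 kcal/mol: within the allowance; taken as it is, the barrier at B3LYP-D3(BJ)/def2-SVP misses that at B3LYP-D3(BJ)/def2-TZVP by 1.6 kcal/mol; this step is one of the 308 steps counted.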